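On seeing `[CH:6]#[N+:2][O-:7].O=C1C=C(F)C(=O)[CH:1]=[CH:3]1>>O=C1C=C(F)C(=O)[C@@H:1]2[CH:6]=[N:2][O:7][C@H:3]12`, the forecaster judged the C1-C3 double bond to be strongly electron poor. The step drawn here, read from left to right, is a 1,3-dipolar cycloaddition of a nitrile oxide to an alkene. Partner A is `[CH:6]#[N+:2][O-:7]`, which bears N2, C6 and O7, and partner B is `O=C1[CH:3]=[CH:1]C(=O)C(F)=C1`, which bears C1 and C3.

The drawing can be read before any energy is considered. C1 and C3 stand in a ring of six atoms, each of them bonded to a carbonyl carbon, and the fluorine sits on the other ring double bond. C6 carries one hydrogen and is triply bonded to N2, which is bonded to O7. Two bonds form, C6-C1 and O7-C3, and these close a ring of five atoms, while C1-C3 drops to a single bond and C6-N2 drops to a double bond.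

The forecaster reasoned that the two flanking carbonyl groups and the fluorine should withdraw electrons from the alkene. It mistook the carbon end of partner A for the more nucleophilic terminus, which in a nitrile oxide is the oxygen. The forecaster expected C6-C1 to be clearly the shorter of the two forming distances at the transition state. The forecaster argued, from the same mistake, that the oxygen end should be less nucleophilic and, also wrongly, that a carbon-oxygen bond should be weaker and longer even when complete; such a bond is normally shorter than a carbon-carbon single bond and not generally weaker. For the barrier, an alkene activated by two carbonyl groups should react with this small parent dipole more easily than a simple alkene would. The forecaster thought that the binding in the complex of the two partners would have to be given back on the way up. The forecaster reasoned that forming two sigma bonds from a pi bond and a dipole should release energy, and that this should place the transition state early. It pictured long forming bonds, a quinone ring that would hardly pyramidalize and a dipole that would bend only slightly.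

Turning to the calculation, the path has a single stage. Its saddle point has a single imaginary frequency of 422i cm-1. C6-C1 makes up 74% of the stretching of the two forming bonds in the imaginary mode, and O7-C3 makes up 26% of the stretching of the two forming bonds in the imaginary mode.

The geometry of that structure comes next. The optimised structure has C6-C1 measuring 2.14 Å at the transition state; the forecast of 2.17 Å for C6-C1 turned out 0.03 Å too long, which counts as a hit. The carbon-oxygen contact stands at O7-C3 measuring 2.31 Å. The forecast of 2.38 Å for O7-C3 turned out 0.07 Å too long, which counts as a hit. For comparison, the path closes with C6-C1 measuring 1.52 Å at the product end of the path and O7-C3 measuring 1.46 Å.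

Lengths alone leave open how far each bond has changed, and bond orders address that question. Here the bond orders are of Wiberg's kind, in the IAO basis and the charges are IAO charges, at B3LYP-D3(BJ)/def2-SVP. The calculation assigns a bond order of 0.33 for C6-C1 at the transition state and a bond order of 0.23 for O7-C3. C6-C1 has covered 34% of the way to its product bond order, and O7-C3 has covered 25% of the way to its product bond order. On average the two forming bonds stand at 29% of their change in bond order. As to the look of the transition state, the blind forecast that the transition state would be early holds: the transition state is early. The bonds of the drawn partners stand at a bond order of 2.14 for C6-N2 at the transition state, a bond order of 1.52 for C1-C3 and a bond order of 1.44 for N2-O7.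

What passes between the partners can be stated as well. Partner A has given up 0.06 e of charge at the transition state, and partner B has taken up 0.06 e of charge at the transition state. In the frontier orbitals, the gap from the HOMO of partner B to the LUMO of partner A at B3LYP-D3(BJ)/def2-SVP, 8.1 eV, is larger than the gap from the HOMO of partner A to the LUMO of partner B at B3LYP-D3(BJ)/def2-SVP, 3.6 eV.

The energies remain. Unless the sentence names something else, read every energy as enthalpy at ωB97M-V/def2-TZVP on geometries from B3LYP-D3(BJ)/def2-SVP in the gas phase and every barrier as measured from the complex of the two partners. Between the two ends of the path lies a -33.5 kcal/mol reaction energy between the minima at the two ends of the path, in enthalpy at ωB97M-V/def2-TZVP//B3LYP-D3(BJ)/def2-SVP in the gas phase. The cost of reshaping the partners comes first in the analysis of the climb: the electronic distortion energy of partner B at B3LYP-D3(BJ)/def2-SVP in the gas phase, 4.7 kcal/mol, is smaller than that of partner A, 18.5 kcal/mol. The 18.5 kcal/mol of electronic energy to distort partner A, the 4.7 kcal/mol of electronic energy to distort partner B and the electronic interaction energy of -16.2 kcal/mol between them add up to the barrier of 7.0 kcal/mol in electronic energy above the separated molecules at B3LYP-D3(BJ)/def2-SVP in the gas phase. The climb itself comes out as a 15.7 kcal/mol barrier above the complex of the two partners, in enthalpy at ωB97M-V/def2-TZVP//B3LYP-D3(BJ)/def2-SVP in the gas phase. The blind forecast of 11.0 kcal/mol for the barrier in enthalpy above the complex of the two partners at ωB97M-V/def2-TZVP//B3LYP-D3(BJ)/def2-SVP in the gas phase turned out 4.7 kcal/mol too low.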